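In `C[C:1]1(C)O[C:8](=O)[NH:5][C@@H:6]1N>>C[C:1]1(C)O[C:8]1=O.[H]/[N:5]=[CH:6]\N`, two methyl groups and the ring oxygen sit on C1, a hydrogen and an amino group on C6, a hydrogen on N5, and the carbonyl oxygen and the ring oxygen on C8.

A class here gathers steps in which the same bonds change; in this step a carbon-carbon bond forms, a carbon-carbon bond breaks, a carbon-nitrogen bond breaks and a carbon-nitrogen single bond becomes a double bond; its fellow members are steps that start from one molecule, from two public data sets, recomputed here. Of a structure only the changing bonds, and which of them have an atom in common, decide on membership; 10 non-hydrogen atoms is the largest member's size.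

What kind of molecule is the reactant? A five-membered ring runs from C1 through the ring oxygen to C8, on to N5 and C6, and back to C1. C8 stands between the ring oxygen and N5 and carries the carbonyl oxygen, which makes the molecule a cyclic carbamate. C6 is a stereocentre as drawn.

Which bonds change, and between which atoms? C1-C6 breaks and N5-C8 breaks, and these two cuts divide the ring into two fragments. C1-C8 forms, and C6-N5 rises to a double bond. At the saddle point the reacting atoms C1, C6, N5 and C8 form a ring of four atoms.

What is new in the products? One molecule enters and two leave. The new bond closes a three-membered ring of C1, the ring oxygen and C8, a lactone in which C8 now bears C1 in place of N5. The other product is formamidine, and its N5 now bears one hydrogen and its double bond to C6.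

Barriers from the minimum at the reactant end of the path, in electronic energy, in the gas phase, on geometries optimised at B3LYP-D3(BJ)/def2-SVP.

88.9 kcal/mol at B3LYP/def2-SVP, 89.7 kcal/mol at B3LYP-D3(BJ)/def2-SVP: this step's barrier moves by +0.8 kcal/mol between the two. Of its class 162 steps are computed alike: for them that move has a median of -0.6 kcal/mol, and eight of ten lie between -1.7 kcal/mol and +0.2 kcal/mol: this step lies over the upper end of that span. The class moves by -0.6 kcal/mol in the median, by less than its allowance; on a single step the median may help or not; for a next step computed alike expect the barrier at B3LYP-D3(BJ)/def2-SVP within 1.1 kcal/mol of its barrier at B3LYP/def2-SVP plus the class's median: of the steps counted, eight of ten or more bear that out. Left as it stands, this step's 88.9 kcal/mol at B3LYP/def2-SVP lies 0.8 kcal/mol from its barrier at B3LYP-D3(BJ)/def2-SVP; with the median added the sum reads 88.3 kcal/mol and misses by 1.4 kcal/mol: outside the allowance; on this step the median added makes the miss larger, not smaller. The 162 steps counted include this step.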